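The bonds to be made and broken are read from the step as drawn: `COC(=O)C[N+:9](=[CH2:8])[O-:5].C[C:2]([N+](=O)[O-])=[CH2:4]>>COC(=O)C[N:9]1[CH2:8][C@@:2](C)([N+](=O)[O-])[CH2:4][O:5]1`. The step drawn here, read from left to right, is a 1,3-dipolar cycloaddition of a nitrone to an alkene. On the product side, C8-C2 and O5-C4 are new bonds, and no pair of atoms bonded on the left is parted altogether. The double bond C8-N9 of the nitrone drops to a single bond, and the double bond C2-C4 of the alkene drops to a single bond. The nitrone `[CH2:8]=[N+:9]([O-:5])CC(=O)OC` has a formal positive charge on N9 and a formal negative charge on its oxygen, O5. C8 is its methylene end, and N9 also bears a methylene group joined to a methyl ester group. The alkene `[CH2:4]=[C:2](C)[N+](=O)[O-]` has a methylene end at C4, while C2 bears a methyl group and a nitro group. The product `COC(=O)C[N:9]1[CH2:8][C@@:2](C)([N+](=O)[O-])[CH2:4][O:5]1` contains a ring of five atoms, running N9, C8, C2, C4, O5, with O5 bonded back to N9. In this ring, N9 and O5 carry no formal charge. C2 is drawn as a stereocentre with four different neighbours: the methyl group, the nitro group, C8 and C4. The geometries come from B3LYP-D3(BJ)/def2-SVP and stay the same at both levels; by reaction energy is meant the difference between the separate, relaxed molecules of the two sides; electronic energies in the gas phase are used throughout. At B3LYP/def2-SVP this step's reaction energy is -26.8 kcal/mol; at B3LYP-D3(BJ)/def2-SVP it is -34.3 kcal/mol, a shift of -7.5 kcal/mol. Among the 482 steps counted for this class, the median shift is -7.4 kcal/mol and eight of ten fall between -9.0 kcal/mol and -6.1 kcal/mol; among those counted, this step lies inside that span. For a further step of this class, the reaction energy at B3LYP-D3(BJ)/def2-SVP is estimated as the one at B3LYP/def2-SVP less 7.4 kcal/mol; the margin is 1.6 kcal/mol, as far as that span reaches from the median; what the margin covers is the shift's spread among the counted steps, not the error of either level. On this step: -26.8 kcal/mol less 7.4 kcal/mol gives -34.2 kcal/mol; the calculation at B3LYP-D3(BJ)/def2-SVP has -34.3 kcal/mol; the difference, 0.1 kcal/mol, is inside the margin.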